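Drawn with labels on the reacting atoms, the first reaction is `O[N:14]([CH3:4])[CH:11]1CCO[NH:12]1>>C1C[CH:11]=[N:12]O1.O[N:14]=[CH2:4].[H][H]`, and the second reaction is `[H]/N=[C:8](/[O:6][CH:13](C)C)[NH:1]O>>C[CH:13](C)[NH:1]O.N=[C:8]=[O:6]`.

The first reaction starts from a single neutral molecule built around a saturated five-membered ring. The five ring atoms are C11, two methylene carbons, an oxygen and N12, in that order around the ring, and N12 is bonded to both the ring oxygen and C11. N12 carries the hydrogen H12. C11 carries one hydrogen and a second nitrogen, N14, outside the ring, which makes C11 a carbon with two nitrogen neighbours. N14 bears a hydroxyl group and the methyl carbon C4, and H4 is one of the three hydrogens of that methyl group. Reading the two sides of the drawing against each other, N12-H12 breaks and C4-H4 breaks. The two hydrogens end up bonded to each other: H12-H4 forms, and a molecule of dihydrogen leaves. C11-N14 breaks, which cuts the side chain from the ring. C11-N12 rises to a double bond inside the ring, and C4-N14 rises to a double bond in the departing fragment. Atom by atom, C11 keeps its hydrogen and its two ring neighbours, N12 ends with two neighbours and carries a hydrogen no longer, and C4 ends with two hydrogens. The ring stays whole, its five atoms all present at the end, now with one carbon-nitrogen double bond. The side chain ends as a small molecule of one carbon, in which N14 still holds its hydroxyl group. What was one molecule is three at the end: the unsaturated ring, the small fragment and dihydrogen. Three bonds break and one forms. At the saddle point the reacting atoms form a ring of six: H12, H4, C4, N14, C11 and N12, in that order. The calculation treats all of these changes as one step, from the reactant through one saddle point to the three products.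

Each barrier is counted from the minimum at the reactant end of the path; all stand at ωB97M-V/def2-TZVP on geometries from B3LYP-D3(BJ)/def2-SVP in the gas phase. Temperature 298.15 K; zero-point and thermal terms from a frequency calculation at B3LYP-D3(BJ)/def2-SVP. The first reaction's barrier in kcal/mol: electronic energy 72.7; with zero-point energy 65.3; enthalpy 65.4; free energy (harmonic, 1 atm) 65.2; free energy (low modes after Grimme, 1 M) 65.1.

The second reaction starts from an open-chain molecule. Its centre is C8, a carbon with three neighbours: the oxygen O6, the nitrogen N1, and a further nitrogen that holds one hydrogen and stands doubly bonded to C8. O6 links C8 to C13, the central carbon of an isopropyl group, which bears two methyl groups and one hydrogen. N1 carries one hydrogen and a hydroxyl group. Reading across the arrow, the isopropyl group moves from oxygen to nitrogen: C13-O6 breaks and C13-N1 forms. N1-C8 breaks, which parts the hydroxyl-bearing nitrogen from the central carbon. C8-O6 rises to a double bond, while the double bond from C8 to the outer nitrogen is there on both sides of the arrow. Atom by atom, C13 keeps its two methyl groups and its hydrogen and exchanges one neighbour, oxygen for nitrogen. N1 keeps its hydrogen and its hydroxyl group and exchanges C8 for C13. O6 ends with C8 as its one neighbour. The products are a nitrogen bearing an isopropyl group, a hydrogen and a hydroxyl group, and a three-atom chain of nitrogen, carbon and oxygen joined by two double bonds. What was one molecule is two at the end. Two bonds break and one forms. At the saddle point the reacting atoms form a ring of four: C13, O6, C8 and N1, in that order. Here too the calculation has one step, from the reactant through one saddle point to the two products.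

For the second reaction, in kcal/mol: 69.9 in electronic energy, 67.1 with zero-point energy, 67.2 as an enthalpy, 67.0 as a free energy (harmonic, 1 atm), 67.1 as a free energy (low modes after Grimme, 1 M).

From 1 atm to 1 M neither free-energy barrier moves: in each reaction one species becomes one saddle point. The low modes' treatment after Grimme moves the first reaction's barrier by -0.1 and the second's by +0.1 kcal/mol in the last step, apart from the standard state.

Both reactants can be counted atom by atom from the drawings: each holds four carbons, two nitrogens, two oxygens and ten hydrogens, and the two are isomers. Each is neutral, and each carries a hydroxyl group on a nitrogen that keeps it to the end. In each, a carbon-nitrogen single bond breaks, and a fragment with a new double bond comes away. The differences read just as directly from the drawings. The first reaction has a ring in its reactant and keeps it to the end, and the second reaction has a ring in none of its species. The first reaction delivers three molecules and the second reaction two. In the first reaction two hydrogens leave their atoms and pair up; in the second reaction all ten hydrogens stay on the atoms that held them, and a whole isopropyl group changes place. The reacting atoms make a ring of six in the first reaction and of four in the second.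

Side by side, one or more of the bonds that form or break in the first reaction end at a hydrogen atom, in the second reaction none does; both start from one molecule and end as more than one; the two are paired because their electronic barriers lie within 5.0 kcal/mol, their heavy atoms within three, they share no molecule and are not of one class. The first reaction's barrier is the higher by 2.8 kcal/mol in electronic energy and the lower by 2.0 kcal/mol in free energy (low modes after Grimme, 1 M): the two have changed places. Step by step, the first reaction's barrier less the second's changes by -4.6 with zero-point energy, by 0.0 on the way to enthalpy, by 0.0 on the way to free energy and by -0.2 kcal/mol in the last step: together -4.8 kcal/mol, from +2.8 kcal/mol in electronic energy to -2.0 kcal/mol in free energy (low modes after Grimme, 1 M); a plus raises the first reaction's barrier against the second's. The largest of the four parts is that of zero-point energy; among pairs of this kind (a hydrogen at the changing bonds in one reaction alone; both from one molecule to more than one) drawn as this one is, computed alike, in which one step leads at all, it is that step in 81 of every 100. Zero-point energy shifts the first reaction's barrier by -7.4 and the second reaction's by -2.8 kcal/mol; 4.6 kcal/mol lies between the two steps, and the lower one is the first reaction's.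

C4-H4 breaks at the methyl group on N14, and N12-H12 breaks at the ring nitrogen. In the calculation, above 2,500 cm-1 the first reaction has ten modes in the reactant and eight at the saddle point, the second ten and ten; in both the first count equals the number of bonds to hydrogen atoms; in the first reaction two bonds to hydrogen break, C4-H4 and N12-H12, and two such modes are missing at the saddle point; in the second reaction none breaks and none is missing. Sorted into stretches of bonds to hydrogen and everything else, of the two zero-point steps the modes above 2,500 cm-1 give -9.1 in the first reaction and -0.1 kcal/mol in the second, 9.0 kcal/mol apart, the lower in the first reaction; all other modes together give +1.7 in the first and -2.7 kcal/mol in the second. For the pair at hand, the zero-point step is the lower where a hydrogen is among the atoms whose bonds form or break, as in 82 of 100 pairs of this kind; here every pair of the kind is counted, whichever step leads, and only the two zero-point steps are compared. The modes above 2,500 cm-1 are the stretches of the bonds to hydrogen; in the first reaction the two bonds to hydrogen that break have no such stretch at the saddle point, and these stretches' zero-point energy comes off the barrier; of the 9.0 kcal/mol that the modes above 2,500 cm-1 put between the two zero-point steps, all other modes together take back 4.4 kcal/mol.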